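I start with the groups around the reacting atoms in `COc1cc(cc(OC)c1OC)C1=C(c2ccc(c([c:8]2)OC[CH:5]=[CH2:4])OC)C[C@H](/C1=N/O)O>>[CH2:4]1[c:8]2c(ccc(c2OC[CH:5]1)OC)C1C[C@H](/C(=N/O)C=1c1cc(c(OC)c(c1)OC)OC)O`. In the reactant, C8 is the aromatic ring carbon with the unpaired electron. One ring neighbour of C8 bears the allyloxy oxygen. The other ring neighbour bears the cyclopentene ring. C4 and C5 are the two alkene carbons of the allyl group, and C4 is its terminal methylene end. I commit to the bond changes now. C4-C8 forms. C4-C5 becomes single. In the product, the unpaired electron sits on C5.

What happens here is an attack of an aryl radical on an allyl group that closes a six-membered ring.

What should this closure look like from the structures alone? The forecaster reasoned that an aryl radical was very reactive. It judged the closure to be strongly exothermic. It concluded that the transition state should be early, with a long forming bond. The forecaster thought the short tether would make C4 hard to reach. It expected the allyl chain to twist at some cost. It guessed one value for the barrier and one for the C4-C8 distance at the saddle point.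

Now I look at the saddle point. The forming bond shows C4-C8 at 2.29 Å in the transition structure. The forecast of 2.32 Å for C4-C8 proved 0.03 Å too long. Next I set two pictures of the alkene side by side: a C4-C5 distance of 1.32 Å at the reactant end of the path against a C4-C5 distance of 1.35 Å at the saddle point. The new ring has C4-C8 of length 1.51 Å at the end of the path, beside C4-C5 at 1.49 Å at the path's end.

What is the barrier? The zero is the starting minimum, with gas-phase electronic energy. Behind both energies and geometries stands a neural network potential named OrbMol v2. The calculation shows a barrier of 7.4 kcal/mol. The blind forecast of 7.5 kcal/mol for the barrier turned out 0.1 kcal/mol too high. Where does the step finish? Last comes a reaction energy that comes to -36.5 kcal/mol between the path's two minima. The path was followed from a single initial conformer. The potential mimics ωB97M-V with def2-TZVPD.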